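I start with what is drawn. The first molecule is `Br[c:8]1[cH:7][cH:1]o[cH:5]1`, a five-membered ring with one oxygen. The bromine sits on C8. C1 and C5 both stand next to the ring oxygen, and C7 carries only hydrogen. The second molecule is `CC(=O)[C:9](C)=[CH2:4]`. C9 bears a methyl group and an acetyl group. C4 is a plain methylene end. The product is `CC(=O)[C@:9]1(C)[C@@H:1]2O[C@@H:5]([C:8](Br)=[CH:7]2)[CH2:4]1`. I read off the changes. C1-C9 forms. C5-C4 forms. C9-C4, C1-C7 and C5-C8 drop to single bonds. C7-C8 rises to a double bond. The reacting atoms make a ring of six at the transition state, exo, with the enone s-cis.

How high is the climb? The forecaster reasoned that the oxygen ring gives up its ring stabilisation and should be a reluctant partner. It thought that the acetyl group would help the alkene accept electrons. It expected the quaternary carbon made at C9 to add to the barrier and to trim the energy released. The bromine should weaken the ring as a diene only slightly, in the forecaster's view. The forecaster concluded that two new sigma bonds would outweigh these costs.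

Now I need a convention: energies are given in electronic energy at ωB97M-V/def2-TZVP//B3LYP-D3(BJ)/def2-SVP in the gas phase, unless something else is named, and a barrier is counted from the separated molecules. For the climb I get a 20.0 kcal/mol barrier in electronic energy above the separated molecules at ωB97M-V/def2-TZVP//B3LYP-D3(BJ)/def2-SVP in the gas phase. On that height, the blind forecast of 23.0 kcal/mol for the barrier in electronic energy above the separated molecules at ωB97M-V/def2-TZVP//B3LYP-D3(BJ)/def2-SVP in the gas phase lies 3.0 kcal/mol over the calculated value. The other side of the step comes next. The blind forecast of -13.0 kcal/mol for the reaction energy in electronic energy between the separate, relaxed molecules of the two sides at ωB97M-V/def2-TZVP//B3LYP-D3(BJ)/def2-SVP in the gas phase lies 0.4 kcal/mol over the calculated value and counts as a hit.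

I go on through the kinds of energy. Zero-point energy is the vibrational energy that a molecule keeps even in its lowest state. With it included, going from electronic energy to electronic energy with zero-point energy at B3LYP-D3(BJ)/def2-SVP in the gas phase raises the barrier, counted from the separated molecules, by 1.4 kcal/mol. For enthalpy, going from electronic energy to enthalpy at B3LYP-D3(BJ)/def2-SVP in the gas phase moves the barrier, counted from the separated molecules, by 0.7 kcal/mol, which counts as about the same. Free energy is the next stop, and the saddle point stands at a 35.0 kcal/mol barrier in free energy (harmonic, 1 atm) above the separated molecules at ωB97M-V/def2-TZVP//B3LYP-D3(BJ)/def2-SVP in the gas phase. I treat the low modes differently and find a 35.4 kcal/mol barrier in free energy (low modes after Grimme, 1 atm) above the separated molecules at ωB97M-V/def2-TZVP//B3LYP-D3(BJ)/def2-SVP in the gas phase. I change the standard state and arrive at a 33.5 kcal/mol barrier in free energy (low modes after Grimme, 1 M) above the separated molecules at ωB97M-V/def2-TZVP//B3LYP-D3(BJ)/def2-SVP in the gas phase.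

Same geometries, other levels: the barrier in electronic energy above the separated molecules in the gas phase, always with the saddle point and the minima on both sides as optimised at B3LYP-D3(BJ)/def2-SVP, comes to 14.7 kcal/mol at B3LYP-D3(BJ)/def2-SVP, 11.4 kcal/mol at PBE0-D3(BJ)/def2-SVP, 14.4 kcal/mol at PBE0-D3(BJ)/def2-TZVP and 20.0 kcal/mol at ωB97M-V/def2-TZVP. Against the geometry's own level, set against B3LYP-D3(BJ)/def2-SVP, PBE0-D3(BJ)/def2-SVP//B3LYP-D3(BJ)/def2-SVP lowers the barrier, counted from the separated molecules, by 3.3 kcal/mol, both in electronic energy in the gas phase. With the other basis, set against B3LYP-D3(BJ)/def2-SVP, PBE0-D3(BJ)/def2-TZVP//B3LYP-D3(BJ)/def2-SVP moves the barrier, counted from the separated molecules, by 0.3 kcal/mol, which counts as about the same, both in electronic energy in the gas phase.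

Solvent models close the round. For toluene, going from the gas phase to the SMD (solvation model based on density) continuum model of toluene at B3LYP-D3(BJ)/def2-SVP, in electronic energy, moves the barrier, counted from the separated molecules, by 0.3 kcal/mol, which counts as about the same. For acetonitrile, going from the gas phase to the SMD (solvation model based on density) continuum model of acetonitrile at B3LYP-D3(BJ)/def2-SVP, in electronic energy, lowers the barrier, counted from the separated molecules, by 1.3 kcal/mol.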